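What changes in this reaction when the 3-furyl group on the aldehyde is swapped for a pentafluorophenyl group?

Let us start with the drawings, and read them slowly. The pentafluorophenyl member is `CO[c:3]1o[cH:5][cH:9][cH:1]1.Fc1c(F)c(F)c(C[CH:8]=[O:2])c(F)c1F>>CO[C@@:3]12O[C@@H:5]([CH:9]=[CH:1]1)[O:2][C@H:8]2Cc1c(F)c(F)c(F)c(F)c1F`, and the 3-furyl member is `CO[c:3]1o[cH:5][cH:9][cH:1]1.c1cc(C[CH:8]=[O:2])co1>>CO[C@:3]12O[C@H:5]([CH:9]=[CH:1]1)[O:2][C@@H:8]2Cc1ccoc1`. Both use the same furan, `CO[c:3]1[cH:1][cH:9][cH:5]o1`. In that ring, C3 carries the methoxy group and the ring oxygen, while C5 is the other carbon bound to the ring oxygen and carries a hydrogen. On the aldehyde, C8 carries O2, a hydrogen and a methylene, and the varied group stands on that methylene.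

Two bonds form, C3-C8 and C5-O2. C8-O2 drops to a single bond, and C1-C9 rises to a double bond. The varied group stands on none of the atoms that gain a bond, and the methylene keeps it one atom away from C8.

That leaves some open questions. Does a group placed there reach the barrier at all? What happens at each new bond? Where does the step end?

Energies need a convention: unless something else is named, barriers are counted from the separated molecules and given in electronic energy, in the gas phase, at ωB97M-V/def2-TZVP//B3LYP-D3(BJ)/def2-SVP. Now the barrier itself. Going from the 3-furyl member to the pentafluorophenyl member lowers the barrier in electronic energy above the separated molecules at ωB97M-V/def2-TZVP//B3LYP-D3(BJ)/def2-SVP in the gas phase by 1.9 kcal/mol, from 24.5 kcal/mol to 22.6 kcal/mol.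

Next we look at the transition states. In each member the reacting atoms form a ring of six atoms, and the shape is endo. For the bonds, by bond order is meant the Wiberg bond order in the IAO basis, at B3LYP-D3(BJ)/def2-SVP. As for the position on the path, the transition state is central in both members.

The varied group stands one atom away from C8. The bond to look at now is C3-C8. The pentafluorophenyl member has a C3-C8 distance of 1.92 Å at the transition state of the pentafluorophenyl member, and the 3-furyl member has a C3-C8 distance of 1.95 Å at the transition state of the 3-furyl member.

Then comes C5-O2, the new bond at the oxygen of the aldehyde. How long is it in each member, and how far has each new bond come? The two members are about the same in the C5-O2 distance, the share of its change in bond order that C3-C8 has made and the share of its change in bond order that C5-O2 has made, all at the transition state.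

Where does the step end? In the calculation, the reaction energy in electronic energy between the separate, relaxed molecules of the two sides at ωB97M-V/def2-TZVP//B3LYP-D3(BJ)/def2-SVP in the gas phase for the pentafluorophenyl member, -4.0 kcal/mol, is lower than that for the 3-furyl member, -1.7 kcal/mol.

A second pair of barriers stands beside these: the barrier in electronic energy above the separated molecules at B3LYP-D3(BJ)/def2-SVP in the gas phase for the 3-furyl member, 21.7 kcal/mol, is higher than that for the pentafluorophenyl member, 18.8 kcal/mol.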